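Let us put the reactant `C[C:8](C[C:7](=O)[OH:3])=[C:4](O)O` on the board and read it slowly. C8 carries a methyl group and a methylene group, and it is drawn with a double bond to C4. C4 bears two hydroxyl groups. The methylene group leads on to C7, the carbon of a carboxylic acid, and O3 is the hydroxyl oxygen on C7. Written with labels, the step is `C[C:8](C[C:7](=O)[OH:3])=[C:4](O)O>>C[C:8]1([C:4](O)(O)[OH:3])C[C:7]1=O`.

What has to happen to reach `C[C:8]1([C:4](O)(O)[OH:3])C[C:7]1=O`? C7-C8 forms, and with the methylene carbon between these two atoms a ring of three carbons closes in the product. C7-O3 breaks, and C4-O3 forms, so the hydroxyl group leaves the acid carbon and ends on C4, which then carries three hydroxyl groups. C4-C8 drops to a single bond. C7 keeps its carbonyl oxygen and becomes the ketone carbon of the small ring. At the saddle point the reacting atoms C7, C8, C4 and O3 form a ring of four atoms.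

We hold one set of structures, the saddle point and the minima on both sides of it, all optimised at B3LYP-D3(BJ)/def2-SVP; every other level is a single point on those structures. Two questions stay open on the board. How high is the climb for this four-atom exchange? And how does that number move when we change the level?

Before any energy we fix our convention: what follows is electronic energy at B3LYP-D3(BJ)/def2-SVP in the gas phase wherever nothing else is named, with each barrier counted from the minimum at the reactant end of the path.

We take the shifts one level at a time, starting with the level that keeps the basis set of the geometry. The calculation gives that in electronic energy in the gas phase, the change from B3LYP-D3(BJ)/def2-SVP to B3LYP/def2-SVP//B3LYP-D3(BJ)/def2-SVP moves the barrier, counted from the minimum at the reactant end of the path, by 0.2 kcal/mol, which counts as about the same. Next we go to a level with another basis set, and the calculation gives that in electronic energy in the gas phase, the change from B3LYP-D3(BJ)/def2-SVP to M06-2X/def2-TZVP//B3LYP-D3(BJ)/def2-SVP raises the barrier, counted from the minimum at the reactant end of the path, by 1.4 kcal/mol. For the remaining level we find that in electronic energy in the gas phase, the change from B3LYP-D3(BJ)/def2-SVP to ωB97M-V/def2-TZVP//B3LYP-D3(BJ)/def2-SVP lowers the barrier, counted from the minimum at the reactant end of the path, by 1.1 kcal/mol.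

Now the barriers themselves, in the same order of levels. From the calculation we have that, keeping the structures of the saddle point and of the minima on both sides as B3LYP-D3(BJ)/def2-SVP gave them, the barrier in electronic energy above the minimum at the reactant end of the path in the gas phase is 74.6 kcal/mol at B3LYP-D3(BJ)/def2-SVP, 74.7 kcal/mol at B3LYP/def2-SVP, 75.9 kcal/mol at M06-2X/def2-TZVP and 73.4 kcal/mol at ωB97M-V/def2-TZVP.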